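Question: how high is the barrier for the ring closure `CC(=O)[C:9]#[N+:4][O-:2].C[C:1]#[C:8]C=O>>CC(=O)[c:9]1[n:4][o:2][c:1](C)[c:8]1C=O`, and what does its transition state look like?

A forecaster had before it only the drawn structures, the list of bonds that change, and the level and medium of the question. No computed length, bond order or energy was available to it. The structures tell this: partner A is `CC(=O)[C:9]#[N+:4][O-:2]`, which bears O2, N4 and C9, and partner B is `C[C:1]#[C:8]C=O`, which bears C1 and C8. In the drawn product O2, N4, C9, C8 and C1 make up a ring, with an acetyl group on C9, a formyl group on C8 and a methyl group on C1. The new bonds are C9-C8 and O2-C1. At the saddle point the reacting atoms form a ring of five atoms.

The forecaster reasoned that both new bonds would close through a single transition state. It mistook C9 for the more nucleophilic end, which in a nitrile oxide is the oxygen, and thought that C1 was the electrophilic carbon of the alkyne. The pairing asked about should then run against that supposed polarisation, in the forecaster's view. The forecaster argued that the acetyl group would make the oxide less nucleophilic still. It also expected a free-energy cost for bringing two fragments into a cyclic arrangement. From this the forecaster concluded that the barrier should lie somewhat above that of an ordinary addition of this kind. For the geometry, the forecaster judged the oxygen end to be the harder and, by the same mistake, the less nucleophilic terminus. It assumed that the carbon-carbon contact would carry the greater share of the stabilising overlap. The carbon-carbon distance was therefore expected to be the shorter of the two at the saddle point. The forecaster inferred that the step would be strongly downhill, and that the transition state should therefore come early.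

Now the calculation, beginning with the geometry. The optimised saddle point has C9-C8 at 2.25 Å at the transition state. The forecast of 2.18 Å for C9-C8 was 0.07 Å too short, which counts as a hit. The other contact is O2-C1 at 2.45 Å. For the oxygen end, the forecast of 2.45 Å for O2-C1 was exactly right, which counts as a hit. At the far end of the path the ring shows C9-C8 at 1.44 Å at the product end of the path and O2-C1 at 1.34 Å.

How far have the bonds changed at the saddle point? A convention comes first: the bond orders are of Wiberg's kind, in the IAO basis and the charges are IAO charges, at B3LYP-D3(BJ)/def2-SVP. On that scale C9-C8 has covered 20% of the way to its product bond order at the transition state, and O2-C1 has covered 13% of the way to its product bond order. On average the two forming bonds stand at 16% of their change in bond order. The alkyne bond appears as C8-C1 with a bond order of 2.51, and the oxide keeps C9-N4 with a bond order of 2.08. On the place of the saddle point along the path, the blind forecast that the transition state would be early holds: the saddle point is early.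

The energies need their convention as well: what follows is free energy (low modes after Grimme, 1 M) at ωB97M-V/def2-TZVP on geometries from B3LYP-D3(BJ)/def2-SVP in the gas phase wherever nothing else is named, with each barrier counted from the complex of the two partners. A split of the electronic barrier between the two molecules is available: the 15.2 kcal/mol of electronic energy to distort partner A, the 6.4 kcal/mol of electronic energy to distort partner B and the electronic interaction energy of -14.2 kcal/mol between them add up to the barrier of 7.4 kcal/mol in electronic energy above the separated molecules at B3LYP-D3(BJ)/def2-SVP in the gas phase. The ring closure itself comes with a -77.5 kcal/mol reaction energy in free energy (low modes after Grimme, 1 M) between the minima at the two ends of the path at ωB97M-V/def2-TZVP//B3LYP-D3(BJ)/def2-SVP in the gas phase. What the question asks for is a barrier of 20.3 kcal/mol in free energy (low modes after Grimme, 1 M) above the complex of the two partners at ωB97M-V/def2-TZVP//B3LYP-D3(BJ)/def2-SVP in the gas phase. The blind forecast of 22.0 kcal/mol for the barrier in free energy (low modes after Grimme, 1 M) above the complex of the two partners at ωB97M-V/def2-TZVP//B3LYP-D3(BJ)/def2-SVP in the gas phase was 1.7 kcal/mol too high, which counts as a hit.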